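Which bonds have to be made and broken, between which labelled atoms, in the step `[N-:9]=[N+:8]=[O:1].Clc1ccc(C[C:4]#[CH:2])cc1>>Clc1ccc(C[c:4]2[n:9][n:8][o:1][cH:2]2)cc1`? The step drawn here, read from left to right, is a 1,3-dipolar cycloaddition of nitrous oxide to an alkyne.

Two bonds have to be made, O1-C2 and N9-C4. The left side holds two molecules. The first, `[N-:9]=[N+:8]=[O:1]`, is nitrous oxide, an open chain of three atoms, N9, N8 and O1, drawn with two double bonds, a formal negative charge on N9 and a formal positive charge on N8. The second, `[CH:2]#[C:4]Cc1ccc(Cl)cc1`, is a terminal alkyne: C2 carries a hydrogen, and C4 carries a methylene group that is joined to a benzene ring with a chlorine para to it. The oxygen O1 ends up on the hydrogen-bearing carbon, and the nitrogen N9 on the carbon with the methylene group. The right side is one molecule, `Clc1ccc(C[c:4]2[cH:2][o:1][n:8][n:9]2)cc1`, whose five-membered ring consists of O1, N8, N9, C4 and C2 and is drawn with neither of the formal charges. In the drawing, no pair of bonded atoms is separated. What is lost is multiple bonding: C2-C4 is a triple bond in the alkyne and a ring bond in the product, and O1-N8 drops to a single bond.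

Throughout this class two molecules become one; the two reaction energies told here are taken between the separate, relaxed molecules of the two sides, as the product side's energy less the reactant side's; energies, geometries and harmonic frequencies alike come from B3LYP-D3(BJ)/def2-SVP, gas phase; free energies are for ideal gases at 298.15 K, each species at 1 atm; the entropy term of a correction is minus that temperature times the change of entropy, so a loss of entropy gives it a plus sign. The electronic reaction energy of this step, -45.1 kcal/mol, becomes -30.6 kcal/mol in free energy: the correction amounts to +14.5 kcal/mol. By itself the entropy term is +12.1 kcal/mol: of two molecules' translation and rotation only one molecule's is left in the product; the remaining +2.4 kcal/mol of the correction comes from zero-point energy and thermal enthalpy. Over all 30,148 computed steps in which two molecules become one, whatever their class, none larger than 28 non-hydrogen atoms, the corrections have their median at +18.1 kcal/mol; +16.0 kcal/mol to +19.8 kcal/mol holds four in five; a step of an unknown class can go by the rule by the count of molecules: add 18.1 kcal/mol to its electronic reaction energy, with a margin of 2.1 kcal/mol. The margin is too narrow for some kinds of joining, though, whose correction is only about 15 kcal/mol. Among 119 counted steps of this class the median correction is +15.0 kcal/mol; +14.5 kcal/mol to +16.3 kcal/mol holds four in five; this step's own correction lies at the lower end of that range. The reaction energy in free energy of a further step of this class is estimated as its electronic reaction energy plus 15.0 kcal/mol, the margin being 1.3 kcal/mol, that range's farthest reach from its median, which covers at least four in five of the counted steps; such a margin covers the correction alone and says nothing of how accurate either reaction energy is. On this step the rule by the count of molecules gives -27.0 kcal/mol against -30.6 kcal/mol computed: 3.6 kcal/mol apart, outside the count's margin of 2.1 kcal/mol. Worked with the class's median, -45.1 kcal/mol plus 15.0 kcal/mol comes to -30.1 kcal/mol, which lies 0.5 kcal/mol from the computed -30.6 kcal/mol, inside the class's margin of 1.3 kcal/mol; on this step the class's rule is the closer of the two.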